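`C(=O)(Cc1c([C:6](=[O:3])[NH:5][c:1]2[c:4](ccnc2)C)[n:2]n(c1-c1ccc(Cl)cc1)-c1c(Cl)cccc1)N`

The part that moves is the C6-N5 bond, the link between the carbonyl carbon and the amide nitrogen, in this molecule: `C(=O)(Cc1c([C:6](=[O:3])[NH:5][c:1]2[c:4](ccnc2)C)[n:2]n(c1-c1ccc(Cl)cc1)-c1c(Cl)cccc1)N`. No bond forms or breaks: this is a rotation about the bond from carbon to nitrogen of an N-aryl amide. N5 carries H5 and the pyridine ring through C1, and the methyl group sits on C4, the ring atom beside C1. C6 carries O3 and the pyrazole ring, whose nitrogen N2 stands directly beside the carbon attached to C6; the pyrazole also bears an acetamide arm and chlorophenyl groups on a carbon and on its other nitrogen. OrbMol v2 (a neural network potential) provided both geometries and energies.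

A blind forecast came first, made from the structures, the kind of step and a remark on the starting form, with no number in view. The forecaster took the start as the usual arrangement, with C1 on the oxygen side and H5 pointing toward the pyrazole, where it could touch N2 in a weak contact that added stability. It reasoned that the end gave up this contact and pushed the methyl-bearing pyridine ring against the pyrazole and its acetamide arm, although the methyl group on C4 forced a twist of the pyridine that softened the crowding. It therefore placed the end clearly uphill, the intrinsic preference of such amides being compounded by the lost contact. For the barrier, it reasoned that turning the bond broke the sharing of the nitrogen electrons with the carbonyl, and that the electron-poor pyridine, already competing for those electrons, left this sharing weaker than in an alkyl amide, while the lost contact to N2 added some cost. At the saddle point it pictured the C6-N5 bond stretched, having given up its partial double bond.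

Barriers count from the starting form, in gas-phase electronic energy, unless noted. The computation shows a climb of 20.2 kcal/mol in electronic energy to the saddle point. The path started from a single initial conformer. On the barrier in electronic energy the forecaster named 18.0 kcal/mol, which is 2.2 kcal/mol too low. The same crossing carries a free energy barrier of 19.1 kcal/mol at 298 K and one atmosphere (low modes treated after Grimme). The step ends 5.5 kcal/mol above its start in electronic energy, and in free energy at 298 K the end lies at 4.7 kcal/mol against the start. For the end minus the start in electronic energy the forecast was 6.0 kcal/mol, 0.5 kcal/mol too high. The profile also holds 14.7 kcal/mol in electronic energy for the reverse step. OrbMol v2 imitates ωB97M-V in def2-TZVPD.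

C1 and H5 trade places: C1 is on the side of O3 at the start, H5 at the end. The torsion angle O3-C6-N5-H5 passes from about -175° at the start to 70° in the transition structure and to about 5° at the end, and at the start the dihedral angle O3-C6-N5-C1 is about -5°, at the transition state -63°, at the end about -165°. At the transition state both groups on N5 lean toward O3, one on each face of the carbonyl plane. C6-N5 reads 1.44 Å in the transition state, against 1.35 Å at the start and 1.36 Å at the end. For the axis at the saddle point the guess, 1.44 Å, equals what was computed. The remaining geometry concerns the groups around the axis. At the start C6-O3 is 1.22 Å, at the transition state 1.21 Å, at the end 1.23 Å. At the start the total of the bond angles around N5 is 359°, at the transition state about 340°, at the end 359°. The contact H5···N2 passes from 2.2 Å through 3.3 Å in the transition structure to 3.8 Å. The group joined through C1-N5 turns as well, and at the start the tilt about C1-N5, counted from flat, is about 65°, at the saddle point about 30°, at the end about 70°. Only one of the two ways over the top was followed.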